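`C=[CH:3]C.[H]/N=[CH:2]/[O:8]C`

Start with what sits on the reacting atoms: C2 carries one hydrogen, a double bond to nitrogen and O8, which bears a methyl group, while C3 carries H3, a methyl group and a double bond to a methylene end: `C=[CH:3]C.[H]/N=[CH:2]/[O:8]C>>C[OH:8].[H]/N=[CH:2]/[C:3](=C)C`. In this step, as in every member of its class, a carbon-carbon bond forms, a hydrogen-oxygen bond forms, a carbon-hydrogen bond breaks and a carbon-oxygen bond breaks; the members are steps that start from two molecules, all from a public data set and recomputed here. For the class it counts which bonds change and which of them share an atom, nothing else in the molecules; no member has more than 10 non-hydrogen atoms. What are you looking at? The molecule holding C3 is propene, with C3 as its central alkene carbon. The molecule holding C2 is a methyl imidate, and its nitrogen bears a hydrogen of its own. Which bonds change, and between which atoms? C3-H3 breaks and O8-H3 forms. C2-O8 breaks and C2-C3 forms. What do the reacting atoms look like at the saddle point? They form a ring of four atoms: C2, C3, H3 and O8. And what is new in the products? O8 now bears the former H3, and that gives you methanol. The new C2-C3 bond joins the two carbon frames into an imine in which C2 bears C3 where it bore O8, and C3 bears C2 where it bore H3. Both barriers are electronic energies in the gas phase, counted from the separated molecules, on geometries from B3LYP-D3(BJ)/def2-SVP. Between M06-2X/def2-TZVP and ωB97M-V/def2-TZVP this step's barrier moves by -0.6 kcal/mol: from 85.5 kcal/mol to 84.9 kcal/mol. Eight of ten of the 72 steps of its class computed alike show a move between -1.4 kcal/mol and -0.3 kcal/mol, with a median of -0.8 kcal/mol: this step lies inside that span. Take the barrier at M06-2X/def2-TZVP of a next step computed alike and add the median of its class; the barrier at ωB97M-V/def2-TZVP should lie within 0.6 kcal/mol of that: of the steps counted, eight of ten or more bear that out. If nothing is added, this step's barrier at M06-2X/def2-TZVP is 0.6 kcal/mol off the one at ωB97M-V/def2-TZVP; once the median is added the distance is 0.2 kcal/mol (the sum: 84.7 kcal/mol): within the allowance. The 72 steps counted include this step.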